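In the reaction `C[O:5][C:7](=O)[CH:3](N)[C:6]#N>>N[CH:3]=[C:7]=O.C[O:5][C:6]#N`, the reacting carbon C3 carries an amino group and one hydrogen, and it is bonded to two further reacting carbons: C7 of a methyl ester and C6 of a cyano group. A class here gathers steps in which the same bonds change; in this step a carbon-oxygen bond forms, a carbon-carbon bond breaks, a carbon-oxygen bond breaks and a carbon-carbon single bond becomes a double bond; its fellow members are steps that start from one molecule, from two public data sets, recomputed here. For the class it counts which bonds change and which of them share an atom, nothing else in the molecule; no member has more than 10 non-hydrogen atoms. The reactant is the methyl ester of aminocyanoacetic acid. Its ester carbon C7 bears a carbonyl oxygen and the methoxy oxygen O5, and O5 carries the methyl group. The cyano carbon C6 is triply bonded to its nitrogen on one side and bonded to C3 on the other. O5 and C6 share no bond in the reactant; C7 and C3 stand between them in the chain. In this step O5-C6 forms, C7-O5 breaks and C3-C6 breaks, and the methoxy group passes from C7 to C6. C3-C7 rises to a double bond. At the saddle point the reacting atoms form a ring of four atoms. One product is aminoketene, in which C7 bears two double bonds, one to C3 and one to its carbonyl oxygen. The other is methyl cyanate, in which C6 bears O5 in place of C3. Geometries from B3LYP-D3(BJ)/def2-SVP; on them electronic energies in the gas phase, barriers from the minimum at the reactant end of the path. Between B3LYP-D3(BJ)/def2-SVP and ωB97M-V/def2-TZVP this step's barrier moves by +2.6 kcal/mol: from 79.9 kcal/mol to 82.5 kcal/mol. Its class, 343 steps computed alike, has a median of +3.6 kcal/mol for that change, with eight of ten from +0.9 kcal/mol to +6.6 kcal/mol: this step lies inside that span. Add the class's median to a barrier at B3LYP-D3(BJ)/def2-SVP: in eight of ten or more of these steps the sum lay within 3.0 kcal/mol of the barrier at ωB97M-V/def2-TZVP; on a next step of the class allow for as much. This step's own barriers, 79.9 kcal/mol at B3LYP-D3(BJ)/def2-SVP and 82.5 kcal/mol at ωB97M-V/def2-TZVP, differ by 2.6 kcal/mol; the sum with the median, 83.5 kcal/mol, is 1.0 kcal/mol off, within the allowance. The 343 steps counted include this step.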